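`CC(C)/[CH:6]=[S+:4]/[O-:2].C1CC1[CH:7]=[CH2:8]>>CC(C)[C@@H:6]1[S:4][O:2][C@H:7](C2CC2)[CH2:8]1`

`CC(C)/[CH:6]=[S+:4]/[O-:2].CC(C)O[CH:7]=[CH2:8]>>CC(C)O[C@H:7]1[O:2][S:4][C@@H:6](C(C)C)[CH2:8]1`

Each of the two reactions drawn here, read from left to right, is a 1,3-dipolar cycloaddition of a sulfine (a thiocarbonyl oxide) to an alkene.

The cyclopropyl member and the isopropoxy member differ at one spot: the group on C7. In the cyclopropyl member, a three-membered carbon ring is joined to C7 through one of its carbons. In the isopropoxy member, an ether oxygen links C7 to an isopropyl group. Apart from that group, each alkene is the same: C7 carries one hydrogen, and C8 is a plain methylene end. The other partner is the same sulfine in both reactions. Its C6 carries an isopropyl group and one hydrogen and is double-bonded to S4; S4 is drawn with a positive charge and O2, attached to it, with a negative charge. Two bonds form in each reaction: C6-C8 and O2-C7. No drawn bond breaks outright: C6-S4 drops to a single bond, and C8-C7 drops to a single bond. The changed group therefore sits directly on an atom that gains a bond. Each product is a neutral five-membered ring running C6, S4, O2, C7, C8, with the changed group still on C7.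

The two barriers have the same kind of zero: the separated molecules; the kind of energy and the medium stay the same throughout: electronic energy, in the gas phase; one set of geometries, from B3LYP-D3(BJ)/def2-SVP, serves both levels; at 1.0 kcal/mol or less a gap counts as too close to call.

The barriers at M06-2X/def2-TZVP are 19.5 kcal/mol for the cyclopropyl member and 12.3 kcal/mol for the isopropoxy member: the isopropoxy member has the lower barrier, by 7.2 kcal/mol.

For the cyclopropyl member the barrier at ωB97M-V/def2-TZVP is 20.1 kcal/mol, for the isopropoxy member it is 12.7 kcal/mol: the two lie 7.4 kcal/mol apart, and the isopropoxy member has the lower barrier.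

With the change of level the cyclopropyl member's barrier moves by +0.6 kcal/mol and the isopropoxy member's by +0.4 kcal/mol; the isopropoxy member's barrier less the cyclopropyl member's makes a gap of -7.2 kcal/mol before the change and of -7.4 kcal/mol after, a move of 0.2 kcal/mol.

Among 481 counted pairs that 378 reactions of the class form, a single barrier moves by a median of 0.3 kcal/mol, the gap of a pair by a median of 0.2 kcal/mol, signs left aside; eight of ten gaps stay within 0.4 kcal/mol; of the 337 pairs whose gap is called at M06-2X/def2-TZVP, the order at ωB97M-V/def2-TZVP is the same in 320, the reverse in none and too close to call in 17; the count takes in this pair too.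

Turning to a further pair of the class, the estimate of the gap at ωB97M-V/def2-TZVP is the gap at M06-2X/def2-TZVP, to within 0.4 kcal/mol in eight cases of ten; a single barrier moves further, though by less than twice as much: 0.3 kcal/mol in the median against 0.2 kcal/mol; what is counted is what the change of level does to a pair's gap, not the error of either level.

This pair's own move of the gap, 0.2 kcal/mol, lies within the 0.4 kcal/mol that covers eight cases of ten; the order of the two holds, with the isopropoxy member the lower at M06-2X/def2-TZVP as at ωB97M-V/def2-TZVP.

How often such an estimate holds was counted on some computed cases of the class; for further cases it may hold less often.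

The members are compared by their endo transition states, and the exo ones are left out.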